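What happens to these two molecules, and how should I read the barrier of their step?

Let us begin with the groups at the reacting atoms, which the drawing shows plainly: `C=[C:2](C)[CH:9]=O.N/[CH:4]=[CH:1]\O>>C=[C:2](C)[CH:1](O)[CH:4](N)[CH:9]=O`. Sorted by what happens to the bonds, this step stands with steps that start from two molecules, from a public data set, recomputed at one level, in which likewise two carbon-carbon bonds form, a carbon-carbon bond breaks and a carbon-carbon double bond becomes a single bond. Membership goes by the changing bonds and by which of them share an atom, not by what else the molecules bear; the largest member has 10 non-hydrogen atoms.

One molecule is methacrolein, an aldehyde. Its C2 carries a methylene end through a double bond, a methyl group, and the formyl carbon C9 through a single bond. C9 holds one hydrogen and a doubly bonded oxygen. The partner is a two-carbon alkene with a different group at each end: C4 bears an amino group and one hydrogen, C1 bears a hydroxyl group and one hydrogen, and the double bond joins C1 and C4. As drawn, the amino and hydroxyl groups stand on the same side of that double bond. Four bonds change in the same step. C2-C9 breaks. C2-C1 forms as a new bond, C9-C4 forms as a new bond, and C1-C4 drops to a single bond. At the saddle point, C2, C1, C4 and C9 make up a ring of four atoms. The product is one open chain. In it, C1 bears the hydroxyl group, a hydrogen and C2 with its methylene end and methyl group, while C4 bears the amino group, a hydrogen and the formyl group of C9. C1 and C4 are both new stereocentres, drawn with no configuration.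

The two barriers are taken from the separated molecules; one level serves throughout, B3LYP-D3(BJ)/def2-SVP, for geometries and harmonic frequencies too; free energies are for ideal gases at 1 atm each, 298.15 K; in this class two molecules meet at the saddle point. Three terms lead from the electronic barrier to the free energy of activation: zero-point energy, thermal enthalpy, and minus the temperature times the entropy, each as a change. In free energy the barrier of this step reads 58.8 kcal/mol, in electronic energy 45.0 kcal/mol: they differ by the correction, +13.8 kcal/mol. By itself the entropy term is +14.4 kcal/mol: two molecules that moved freely are one unit at the saddle point, and that motion is now vibration. Counted over 186 of the class's steps, the correction has a median of +13.8 kcal/mol; the middle four fifths reach from +12.2 kcal/mol to +15.2 kcal/mol; the step told here lies inside that range. With 13.8 kcal/mol added, the electronic barrier met the barrier in free energy within 1.6 kcal/mol in at least four of five counted steps; the same serves for a further step of the class. Here: 45.0 kcal/mol plus 13.8 kcal/mol makes 58.8 kcal/mol, against 58.8 kcal/mol computed: 0.0 kcal/mol apart, inside the margin.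

How often such an estimate holds was counted on some computed cases of the class; for further cases it may hold less often.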